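`CCC(=O)[C:7]1([C:8](=O)[N:1]=[N+:3]=[N-:5])CCCC1`

Two acyl groups sit on C7: a propanoyl group, which makes a ketone, and the carbonyl carbon C8. C8 carries its oxygen and the azide chain of N1, N3 and N5, with a formal plus charge on N3 and a formal minus charge on N5. The reaction as drawn is `CCC(=O)[C:7]1([C:8](=O)[N:1]=[N+:3]=[N-:5])CCCC1>>CCC(=O)[C:7]1([N:1]=[C:8]=O)CCCC1.[N:3]#[N:5]`. The step drawn here, read from left to right, is a Curtius rearrangement. The left side is one molecule, the acyl azide `CCC(=O)[C:7]1([C:8](=O)[N:1]=[N+:3]=[N-:5])CCCC1`, built on a five-membered carbon ring. The right side holds two molecules: the isocyanate `CCC(=O)[C:7]1([N:1]=[C:8]=O)CCCC1` and dinitrogen `[N:3]#[N:5]`. The new bond is C7-N1, so C7 passes from C8 to N1. C7-C8 is lost, and N1-N3 is lost as well. C8-N1, drawn single on the left, rises to a double bond on the right, where C8 is doubly bonded to both N1 and its oxygen. N3-N5 is drawn double on the left and triple on the right, and dinitrogen consists of these two atoms alone. The formal charges of the azide chain are gone from the right side, and both product molecules are drawn neutral. The geometries come from B3LYP-D3(BJ)/def2-SVP and stay the same at both levels; the energies are electronic, in the gas phase; a reaction energy is the difference between the separate, relaxed molecules of the two sides. The reaction energy of this step is -49.0 kcal/mol at B3LYP/def2-SVP, -45.4 kcal/mol at B3LYP-D3(BJ)/def2-SVP; that is a shift of +3.6 kcal/mol. Among the 224 steps counted for this class, the same change of level shifts the reaction energy by +3.2 kcal/mol in the median, by +2.4 kcal/mol to +3.8 kcal/mol in eight of ten; this step is among those counted and lies inside that span. For a further step of this class, add 3.2 kcal/mol to its reaction energy at B3LYP/def2-SVP to estimate the one at B3LYP-D3(BJ)/def2-SVP; 0.8 kcal/mol is the margin (how far that span reaches from its median); that margin is on the change of level alone. This step by the rule: -49.0 kcal/mol plus 3.2 kcal/mol comes to -45.8 kcal/mol, against -45.4 kcal/mol at B3LYP-D3(BJ)/def2-SVP; the difference, 0.4 kcal/mol, is inside the margin. This step's reaction energy is better taken from ωB97M-V/def2-TZVP, which on the same geometries gives -55.0 kcal/mol.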